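`C[N+:8](C)([O-:9])[CH2:5][CH2:7]C#N`

Two methyl groups and the oxygen O9 sit on the positively charged nitrogen N8, O9 carries the negative formal charge, and N8 is also bonded to the methylene carbon C5, whose neighbour C7 bears the cyano group and two hydrogens, one of them H7: `C[N+:8](C)([O-:9])[CH2:5][CH2:7]C#N>>C[N:8](C)[OH:9].N#C[CH:7]=[CH2:5]`. The step drawn here, read from left to right, is a Cope elimination. The H7-C7 bond breaks and the H7-O9 bond forms, which carries H7 from carbon to the negatively charged oxygen. The C5-N8 bond breaks in the same step, and the C7-C5 bond rises to a double bond. Two neutral molecules result: `C[N:8](C)[OH:9]`, whose N8 now bears a hydroxyl group, and `[CH2:5]=[CH:7]C#N`, in which C5 is a terminal methylene end and C7 has one hydrogen left. The geometries come from B3LYP-D3(BJ)/def2-SVP; the barriers, electronic energies in the gas phase, count from the reactant at its lowest located minimum. At B3LYP/def2-SVP this step's barrier is 11.6 kcal/mol, at B3LYP-D3(BJ)/def2-SVP 11.8 kcal/mol: a move by +0.2 kcal/mol. Among the 58 steps of its class computed alike the median move is +0.6 kcal/mol; between -0.2 kcal/mol and +1.3 kcal/mol lie eight of ten: this step lies inside that span. The class's median move, +0.6 kcal/mol, is smaller than the allowance, so it is the allowance that counts; the barrier at B3LYP-D3(BJ)/def2-SVP of a next step computed alike is estimated by its barrier at B3LYP/def2-SVP with the class's median added, give or take 0.8 kcal/mol: the sum lay that near in eight of ten or more of the steps counted. Left as it stands, this step's 11.6 kcal/mol at B3LYP/def2-SVP lies 0.2 kcal/mol from its barrier at B3LYP-D3(BJ)/def2-SVP; the class's median added gives a sum of 12.2 kcal/mol, 0.4 kcal/mol away: within the allowance; for this one step adding the median widens the miss. This step belongs to the 58 steps counted.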